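Start with what sits on the reacting atoms. In `CC[C:4]#[N+:3][N-:7]c1ccccc1` a chain of three atoms runs C4, N3, N7. C4 carries an ethyl group and is triple-bonded to N3, which bears a formal positive charge. N7 carries a phenyl group and bears a formal negative charge. In `CO[C:1]#[CH:2]` the triple bond joins C1 and C2: C1 carries a methoxy group through its oxygen, and C2 carries a hydrogen.

Which atoms can join? Each end of the three-atom chain must find one end of the triple bond, and that can happen in two ways. In the substituted carbon at nitrogen path, drawn as `CC[C:4]#[N+:3][N-:7]c1ccccc1.CO[C:1]#[CH:2]>>CC[c:4]1[n:3][n:7](-c2ccccc2)[c:1](OC)[cH:2]1`, C4-C2 and N7-C1 form, and the methoxy-bearing carbon ends up bonded to the phenyl-bearing nitrogen, as in `CCc1cc(OC)n(-c2ccccc2)n1`. In the substituted carbon at carbon path, drawn as `CC[C:4]#[N+:3][N-:7]c1ccccc1.CO[C:1]#[CH:2]>>CC[c:4]1[n:3][n:7](-c2ccccc2)[cH:2][c:1]1OC`, C4-C1 and N7-C2 form, and the methoxy-bearing carbon ends up bonded to the ethyl-bearing carbon, as in `CCc1nn(-c2ccccc2)cc1OC`. Each product is a five-membered ring holding two adjacent nitrogens.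

Which of the two should come with the smaller barrier? The forecaster reasoned that the methoxy oxygen would push electron density onto C2 and leave C1 electron-poor. It reasoned that C4 would be the electrophilic end of the dipole and N7 the nucleophilic end. The forecaster argued that the best overlap would join C4 to C2 and close N7 onto C1. It thought that the rival path would suffer from two substituents on adjacent forming centres. The forecaster expected that the substituted carbon at nitrogen path would have the lower barrier.

For the energies, here the level is ωB97M-V/def2-TZVP//B3LYP-D3(BJ)/def2-SVP in the gas phase, energies are told in electronic energy and a barrier is measured from the separated molecules, save where something else is named. The blind forecast that the substituted carbon at nitrogen path would have the lower barrier does not hold: the barrier in electronic energy above the separated molecules at ωB97M-V/def2-TZVP//B3LYP-D3(BJ)/def2-SVP in the gas phase on the substituted carbon at nitrogen path, 7.0 kcal/mol, and that on the substituted carbon at carbon path, 7.1 kcal/mol, are about the same.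

Can the calculation separate the two paths by their barriers? The barrier in electronic energy above the separated molecules at ωB97M-V/def2-TZVP//B3LYP-D3(BJ)/def2-SVP in the gas phase of the substituted carbon at carbon path and that of the substituted carbon at nitrogen path lie 0.1 kcal/mol apart, which counts as about the same. The substituted carbon at nitrogen path and the substituted carbon at carbon path lie too close to name a winner.

The next question is how far the new bonds have come when each path reaches its saddle point. Bond orders are Wiberg bond orders in the IAO basis and charges are IAO charges, at B3LYP-D3(BJ)/def2-SVP. C4-C2 has covered 14% of the way to its product bond order at the transition state of the substituted carbon at nitrogen path, and N7-C1 has covered 13% of the way to its product bond order. At the transition state of the substituted carbon at nitrogen path, C4-C2 and N7-C1 are about equally far along. C4-C1 has covered 18% of the way to its product bond order at the transition state of the substituted carbon at carbon path, and N7-C2 has covered 12% of the way to its product bond order. The transition state is early in both paths.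

Where does the charge sit on the two carbons of the triple bond? C1 is the methoxy-bearing carbon and C2 the hydrogen-bearing carbon on both paths. The calculation places -0.36 e on C2 at the transition state of the substituted carbon at nitrogen path and 0.16 e on C1. The other saddle point has -0.31 e on C2 at the transition state of the substituted carbon at carbon path and 0.11 e on C1. Turning to the ethyl-bearing and phenyl-bearing atoms, the two paths are about the same in the charge on C4 and the charge on N7, all at the transition state.

What do the two products come to, measured from the starting molecules? The reaction energy in electronic energy between the separate, relaxed molecules of the two sides at ωB97M-V/def2-TZVP//B3LYP-D3(BJ)/def2-SVP in the gas phase on the substituted carbon at carbon path, -113.2 kcal/mol, is higher than that on the substituted carbon at nitrogen path, -116.1 kcal/mol.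

How high are the barriers with the method of the geometries alone? The barrier in electronic energy above the separated molecules at B3LYP-D3(BJ)/def2-SVP in the gas phase on the substituted carbon at nitrogen path, 4.1 kcal/mol, and that on the substituted carbon at carbon path, 3.6 kcal/mol, are about the same.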